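Which bonds have to go in `C[C@H:9]1[C:3](Oc2ccccc2)=[CH:5][CH2:8][S:6]1(=O)=O>>C/[CH:9]=[C:3](/Oc1ccccc1)[CH:5]=[CH2:8].O=[S:6]=O`? Two bonds break, C9-S6 and C8-S6, and no bond forms between atoms that were apart. And the carbons? C9-C3 rises to a double bond, C5-C8 rises to a double bond, and C3-C5 drops to a single bond.

Now read the reactant with me. The reactant `C[C@H:9]1[C:3](Oc2ccccc2)=[CH:5][CH2:8][S:6]1(=O)=O` is a five-membered ring of four carbons and one sulfur. Walk round it from S6: C9, then C3, then C5, then C8, and back to S6. S6 carries two oxygens, each doubly bonded. C9 bears the methyl group and one hydrogen, and it is the ring's stereocentre. C3 bears the phenoxy group through its oxygen and shares the ring's one double bond with C5. C8 is a methylene, with two hydrogens.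

What do you get when both carbon-sulfur bonds are cut? S6 leaves with its two oxygens, and that is sulfur dioxide, `O=S=O`. The four ring carbons stay joined in the order C9, C3, C5, C8, and that is the diene `[CH2:8]=[CH:5]/[C:3](=[CH:9]\C)Oc1ccccc1`. So one molecule goes in and two come out. The ring has its double bond between the middle two of those carbons; the diene has a single bond there, C3-C5, and a double bond at each end.

What stays put? The methyl group stays on C9, which is a double-bond carbon in the diene, and the phenoxy group stays on C3. C8 is the methylene end of the diene. The phenyl ring of the phenoxy group keeps all its bonds.

How high is the pass from the ring to these two products?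

No structure was relaxed in a solvent: each number there rests on single points at the gas-phase geometries and is set against the gas phase; energies are electronic, at B3LYP-D3(BJ)/def2-SVP, the barrier counted from the minimum at the reactant end of the path; 0.5 kcal/mol or less counts as about the same. For the step as drawn, the calculation gives a barrier of 19.6 kcal/mol in the gas phase. The conductor-like model raises the barrier by 1.4 kcal/mol in acetonitrile and raises it by 0.9 kcal/mol in toluene. SMD raises the barrier by 1.4 kcal/mol in acetonitrile and raises it by 1.0 kcal/mol in toluene. For each solvent the two continuum models, the conductor-like one and SMD, give barriers within 0.5 kcal/mol of each other. The charges are IAO charges. The labelled atoms are S6, C9, C3, C5 and C8 as drawn: at them C9-S6 and C8-S6 break, C9-C3 rises to a double bond, C5-C8 rises to a double bond, and C3-C5 drops to a single bond. The labelled atoms bear 0.63 e less charge, whatever its sign, at the transition state than at the reactant end of the path. In every 100 steps computed alike whose labelled atoms bear over 0.10 e less charge, signs aside, at the transition state, acetonitrile in the conductor-like model lowers the barrier in 31, raises it in 34 and leaves it about the same in 35: this step belongs to the 34 with the higher barrier; in SMD acetonitrile raises this step's barrier. With the geometries unchanged, a better level, ωB97M-V/def2-TZVP, gives this step a gas-phase barrier of 36.1 kcal/mol.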